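The forecaster saw the two drawn sides of the reaction, the list of bonds that change, and nothing of the calculation itself: no length, no bond order, no energy. The reactant is `CO[C:2](=[CH2:8])[CH:1](C)[C:5](=O)[NH2:7]`, and the products are `CO/[C:2]([CH3:8])=[CH:1]\C` and `O=[C:5]=[NH:7]`. In the reactant C1 carries a methyl group, the amide carbon C5 and the alkene carbon C2. C2 bears a methoxy group and is doubly bonded to the methylene carbon C8. The amide nitrogen N7 holds H7. Between the two sides, C8-H7 forms, N7-H7 breaks and C1-C5 breaks. In the drawn structures C2-C8 drops to a single bond, C1-C2 rises to a double bond, and C5-N7 rises to a double bond. The reacting atoms H7, N7, C5, C1, C2 and C8 form a ring of six atoms at the transition state.

The forecaster reasoned that the methoxy group would make the alkene rich in electrons, so that C8 should take up the incoming hydrogen readily. It reasoned further that the amide carbonyl group would give the cleavage of C1-C5 a heterolytic character, with partial negative charge expected to spread over the departing fragment as H7 leaves as a proton. Against this help the forecaster argued that a carbon-carbon single bond and a strong bond from nitrogen to hydrogen would both have to be given up. The barrier was therefore expected to be demanding, though the forecaster thought that the polar assistance should place it below that of a pure hydrocarbon case. For the geometry the forecaster pictured a hydrogen transfer of moderate progress, with N7-H7 expected to be stretched accordingly. C1-C5 was expected to be lengthened beyond a single bond but not yet broken. The forecaster judged that the energetic cost of the products should pull the transition state toward the product side, and that the moderate proton transfer would offset this pull. Its guess for the position of the transition state was central.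

The energies are electronic energies at B3LYP-D3/TZVP in the gas phase, each side as the set optimised it, each molecule on its own: the energies and the saddle point come from the RGD1 data set, which assigned the saddle point to this reaction with a trained classifier and reports no path followed from it at a DFT level. Ours are the bond orders (Wiberg, IAO basis) and the IAO charges, at B3LYP-D3(BJ)/def2-SVP on the set's geometries.

The hydrogen transfer comes up as the opening question of geometry. In the optimised saddle point H7 sits between its two partners, with a C8-H7 distance of 1.21 Å at the transition state and an N7-H7 distance of 1.60 Å. On the bond from nitrogen: the forecast of 1.30 Å for N7-H7 was 0.30 Å too short. The bond orders of the same pair are a C8-H7 bond order of 0.62 and an N7-H7 bond order of 0.25. The carbon-carbon bond of the ring is the next to ask about. The saddle point has a C1-C5 distance of 1.73 Å. The forecast of 2.15 Å for C1-C5 was 0.42 Å too long. Set beside the bond from nitrogen to hydrogen, the bond order of C1-C5 at the transition state, 0.67, is larger than that of N7-H7, 0.25. The three bonds of the ring that only change their order show a C5-N7 bond order of 1.55 at the transition state, a C1-C2 bond order of 1.17 and a C2-C8 bond order of 1.20.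

How far has each forming or breaking bond come at the saddle point? As shares of the change between the two sides: C8-H7 stands at 65% of its change in bond order, and N7-H7 stands at 72% of its change in bond order. For the carbon-carbon bond, C1-C5 stands at 26% of its change in bond order. The two comparisons with the hydrogen transfer read alike: at the transition state, C8-H7 is further along than C1-C5, and at the transition state, N7-H7 is further along than C1-C5. Over the whole set, the three forming and breaking bonds have made 54% of their change in bond order on average at the transition state. As to where the saddle point lies between the two sides, the blind forecast that the transition state would be central holds: the transition state is central.

The energies remain. The fragmentation has a reaction energy that comes to 17.1 kcal/mol. The back reaction, the addition of the two products to one another, has a reverse barrier above the separate products that comes to 27.0 kcal/mol. In the forward direction the calculation finds a barrier of 44.1 kcal/mol above the reactant. For this height, the blind forecast of 40.0 kcal/mol for the barrier was 4.1 kcal/mol too low.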